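In `C[C@@H:1]([CH3:3])[Se@@:6](c1ccc([N+](=O)[O-])cc1)=[O:2]>>C[CH:1]=[CH2:3].O=[N+]([O-])c1ccc([Se:6][OH:2])cc1`, H3-O2 has to be made, and H3-C3 and C1-Se6 have to be broken.

As drawn, from left to right, this step is a selenoxide syn elimination.

What is the starting molecule? It is the single neutral species `CC(C)[Se@](=O)c1ccc([N+](=O)[O-])cc1`. Se6 has three partners as drawn: O2 through a double bond, C1 of an isopropyl group, and a carbon of a benzene ring. That ring bears a nitro group para to Se6.

What stands at C1? It carries one hydrogen and two methyl groups, and the labels pick out one of these methyl carbons as C3.

Where does H3 go? It starts on C3 and ends on O2. The atoms C3, C1, Se6 and O2 stand in a chain as drawn, and H3 passes from one end of that chain to the other.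

What becomes of the carbon fragment? C3-C1 rises to a double bond, and the fragment departs as propene, `C=CC`.

What remains at selenium? The second product is `O=[N+]([O-])c1ccc([Se:6][OH:2])cc1`, in which Se6 holds the aryl carbon and O2 through single bonds, and O2 bears the former H3.

Each barrier stands above the reactant at its lowest located minimum; barriers are told in electronic energy, at B3LYP-D3(BJ)/def2-SVP; a solvent model enters by single points alone, on the geometries optimised in the gas phase.

For this step the calculation gives a barrier of 16.7 kcal/mol in the gas phase and of 18.7 kcal/mol in a conductor-like polarizable continuum model of acetonitrile, a shift of +2.0 kcal/mol with the change of medium.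

Looking at all 134 counted steps of this class, the median of the shifts is +2.1 kcal/mol, and +0.8 kcal/mol to +3.0 kcal/mol is the span of eight in ten; this step, itself counted, lies within that span.

Where a further step of this class comes in, the estimate of the barrier in the conductor-like model of acetonitrile is the value in the gas phase plus 2.1 kcal/mol; the margin on that is 1.3 kcal/mol (so far does the span reach from its median); no error of a continuum model is in that margin, only the spread of the shift; with 1.3 kcal/mol of margin on 2.1 kcal/mol, eight cases of ten share the sign of the shift, while its size runs from +0.8 kcal/mol to +3.0 kcal/mol.

On the present step 16.7 kcal/mol plus 2.1 kcal/mol comes out at 18.8 kcal/mol, beside 18.7 kcal/mol computed in the conductor-like model of acetonitrile; the gap, 0.1 kcal/mol, lies inside the margin; had nothing been added, 2.0 kcal/mol would lie between the two. This step's gas-phase barrier is better taken from ωB97M-V/def2-TZVP, which on the same geometries gives 25.1 kcal/mol.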